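`C=CC[N:8]=[N+:1]=[N-:7].FC(F)(F)[C:5]#[CH:2]`

One position varies in this series: the group on N8 of the azide, and the groups tried there are allyl, pentafluorophenyl, benzyl and tert-butyl. The other partner is the same throughout, the terminal alkyne `[CH:2]#[C:5]C(F)(F)F`, whose triple bond joins C5, which bears the trifluoromethyl group, to C2, which bears a hydrogen. The allyl member can stand for what all four have in common: `C=CC[N:8]=[N+:1]=[N-:7].FC(F)(F)[C:5]#[CH:2]>>C=CC[n:8]1[n:1][n:7][cH:2][c:5]1C(F)(F)F`. Two bonds form, N8-C5 and N7-C2, and no bond is drawn as breaking. The azide chain N8, N1, N7 closes onto the two alkyne carbons: its two ends each take up one carbon, and the middle nitrogen N1 stays bonded to both. C5, with its trifluoromethyl group, is the carbon that meets N8; C2, with its hydrogen, is the carbon that meets N7.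

The product `C=CC[n:8]1[n:1][n:7][cH:2][c:5]1C(F)(F)F` carries a five-membered ring of three nitrogens and two carbons. Read around that ring, the atoms run N8, N1, N7, C2, C5 and back to N8. The group that varies and the trifluoromethyl group stand on adjacent ring atoms, and all four products are drawn with this arrangement.

What differs sits directly on a reacting atom. `C=CC[N:8]=[N+:1]=[N-:7]` and `[N-:7]=[N+:1]=[N:8]Cc1ccccc1` join N8 to a methylene carbon, which carries a carbon-carbon double bond in the allyl member and a phenyl ring in the benzyl member. `CC(C)(C)[N:8]=[N+:1]=[N-:7]` joins N8 to a carbon with three methyl groups and no hydrogen. `[N-:7]=[N+:1]=[N:8]c1c(F)c(F)c(F)c(F)c1F` joins N8 directly to a ring carbon, and every other carbon of that ring carries fluorine. As drawn, the members thus fall into three groups: two with a methylene carbon on N8, one with a carbon bearing three methyl groups, one with a ring carbon.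

Several things are open. How high are the barriers across these four? Do the two methylene members differ from the other two? How far have N8-C5 and N7-C2 come at the transition state, and which other quantity changes from member to member along with the barrier?

Unless the sentence names something else, read every energy as electronic energy at ωB97M-V/def2-TZVP on geometries from B3LYP-D3(BJ)/def2-SVP in the gas phase and every barrier as measured from the separated molecules. Two pairs carry the comparison. In the first pair, the barrier in electronic energy above the separated molecules at ωB97M-V/def2-TZVP//B3LYP-D3(BJ)/def2-SVP in the gas phase for the benzyl member, 14.5 kcal/mol, is lower than that for the tert-butyl member, 16.4 kcal/mol. In the second pair, the barrier in electronic energy above the separated molecules at ωB97M-V/def2-TZVP//B3LYP-D3(BJ)/def2-SVP in the gas phase for the allyl member, 14.9 kcal/mol, and that for the pentafluorophenyl member, 15.6 kcal/mol, are about the same. The series as a whole covers a range of 1.9 kcal/mol between the lowest and the highest value of the barrier in electronic energy above the separated molecules at ωB97M-V/def2-TZVP//B3LYP-D3(BJ)/def2-SVP in the gas phase in the series. Beside it stands a range of 2.0 kcal/mol between the lowest and the highest value of the barrier in electronic energy above the separated molecules at B3LYP-D3(BJ)/def2-SVP in the gas phase in the series.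

Next come the saddle points themselves. Charges are IAO charges and bond orders are Wiberg bond orders in the IAO basis, at B3LYP-D3(BJ)/def2-SVP. How far have the two new bonds come there? The transition state is early in all four members. Two members can illustrate the bonds one by one. N8-C5 has made 22% of its change in bond order at the transition state of the allyl member, and N7-C2 has made 21% of its change in bond order. N8-C5 has made 21% of its change in bond order at the transition state of the pentafluorophenyl member, and N7-C2 has made 24% of its change in bond order. On the balance between the two bonds, at the transition state of the allyl member, N8-C5 and N7-C2 are about equally far along, and at the transition state of the pentafluorophenyl member, N7-C2 and N8-C5 are about equally far along. Likewise, at the transition state of the benzyl member, N8-C5 and N7-C2 are about equally far along, and at the transition state of the tert-butyl member, N7-C2 and N8-C5 are about equally far along.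

The next quantity is the charge on the two nitrogens that meet the alkyne. N7 is the open end of the azide chain, bonded only to N1. In rising order of the charge on N7 at the transition state: the tert-butyl member, -0.17 e, and the allyl member, -0.15 e, and the benzyl member, -0.15 e, about the same; the pentafluorophenyl member, -0.11 e. N8 is the atom that bears the group. The calculation places a charge of -0.19 e on N8 at the transition state of the allyl member beside a charge of -0.17 e on N8 at the transition state of the pentafluorophenyl member. Next to these stand a charge of -0.19 e on N8 at the transition state of the benzyl member and a charge of -0.20 e on N8 at the transition state of the tert-butyl member.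

The geometry offers one more quantity, the distance between the two atoms that C2 and the end of the azide chain bring into contact. In rising order of the length of N7-C2 at the transition state: the tert-butyl member, 2.09 Å, and the pentafluorophenyl member, 2.12 Å, about the same; the benzyl member, 2.18 Å, and the allyl member, 2.19 Å, about the same. Does the N7-C2 distance at the transition state go along with the barrier here?

Among the four members, in every pair that differs in both, the lower barrier in electronic energy above the separated molecules at ωB97M-V/def2-TZVP//B3LYP-D3(BJ)/def2-SVP in the gas phase goes with the longer N7-C2 distance at the transition state.

Now the reaction energies. The allyl case opens this list with a reaction energy for the allyl member of -78.6 kcal/mol in electronic energy between the separate, relaxed molecules of the two sides at ωB97M-V/def2-TZVP//B3LYP-D3(BJ)/def2-SVP in the gas phase. The azide with the ring carbon on N8 comes to a reaction energy for the pentafluorophenyl member of -73.9 kcal/mol in electronic energy between the separate, relaxed molecules of the two sides at ωB97M-V/def2-TZVP//B3LYP-D3(BJ)/def2-SVP in the gas phase. The azide with the phenyl ring on its methylene carbon stands at a reaction energy for the benzyl member of -79.6 kcal/mol in electronic energy between the separate, relaxed molecules of the two sides at ωB97M-V/def2-TZVP//B3LYP-D3(BJ)/def2-SVP in the gas phase. The azide with three methyl groups on the carbon at N8 brings a reaction energy for the tert-butyl member of -75.1 kcal/mol in electronic energy between the separate, relaxed molecules of the two sides at ωB97M-V/def2-TZVP//B3LYP-D3(BJ)/def2-SVP in the gas phase. Does the reaction energy go along with the barrier here?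

Among the four members, in every pair that differs in both, the lower barrier in electronic energy above the separated molecules at ωB97M-V/def2-TZVP//B3LYP-D3(BJ)/def2-SVP in the gas phase goes with the lower reaction energy between the separate, relaxed molecules of the two sides.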